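How high is the barrier for the step drawn here, and how much does that number depend on the level of theory?

Let us begin with the drawing: `COC[C:3]#[N+:2][CH-:6][C:5](OC)=[O:9]>>COC[c:3]1[n:2][cH:6][c:5](OC)[o:9]1`. C3 carries a methoxymethyl group and is joined by a triple bond to N2, which bears the positive formal charge. N2 is also bonded to C6, which holds one hydrogen and the negative formal charge. Next to C6 stands C5, the carbonyl carbon of a methyl ester, with O9 as its carbonyl oxygen and a methoxy group as its other substituent.

As drawn, from left to right, this step is a ring closure of a C-acyl nitrile ylide to an oxazole.

C3-O9 forms, and this new bond closes a five-membered ring of C3, N2, C6, C5 and O9. C3-N2 drops to a double bond, C5-O9 drops to a single bond, and C6-C5 rises to a double bond. The product carries no formal charges; C3 now bears O9 beside its methoxymethyl group and N2.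

On geometries from B3LYP-D3(BJ)/def2-SVP throughout: electronic energies in the gas phase, with barriers from the reactant at its lowest located minimum. This step's barrier is 10.4 kcal/mol at M06-2X/def2-TZVP and 7.3 kcal/mol at ωB97M-V/def2-TZVP: it moves by -3.1 kcal/mol. In its class the 53 steps computed alike have a median move of -1.9 kcal/mol; eight of ten moves range from -3.2 kcal/mol to -1.3 kcal/mol: this step lies inside that span. For a next step computed alike, put the ωB97M-V/def2-TZVP barrier at the M06-2X/def2-TZVP barrier plus the class's median, allowance 1.3 kcal/mol: in the class itself that held for eight of ten or more of the steps. Before anything is added, this step's two barriers stand 3.1 kcal/mol apart; the sum with the median is 8.5 kcal/mol, 1.2 kcal/mol the distance left: within the allowance. This step belongs to the 53 steps counted.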